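By the time this pair reaches its saddle point, how much of the bond making and breaking has actually happened?

The drawing comes first: `C[C:3](C)=[O+:8][O-:1].CC(C)(C#N)[SH:4]>>CC(C)(C#N)[S:4][C:3](C)(C)[O:8][OH:1]`. The step drawn here, read from left to right, is an addition of the S-H bond of a single thiol molecule across a carbonyl oxide, computed in the gas phase. Partner A is `C[C:3](C)=[O+:8][O-:1]`, which bears O1, C3 and O8, and partner B is `CC(C)([SH:4])C#N`, which bears S4 and H4.

Start with what the structures show. C3 carries two methyl groups and is double-bonded to O8, and O8 carries O1. As drawn, O8 bears the positive charge and O1 the negative one. S4 carries H4 and sits on a carbon that also holds two methyl groups and a cyano group. Two bonds form, C3-S4 and O1-H4, and S4-H4 breaks, while C3-O8 drops to a single bond. H4 has to leave S4 for O1, and S4 has to bond to C3, all in the same step. What does the structure look like at the top, and what is moving there?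

The optimised structure has 2.91 Å for C3-S4 and 1.29 Å for O1-H4 and 1.59 Å for S4-H4 at the transition state. For scale, the calculation has an S4-H4 distance of 1.38 Å at the reactant end of the path, an O1-H4 distance of 0.98 Å at the product end of the path and a C3-S4 distance of 1.88 Å. The motion across the top comes with a single imaginary frequency of 785i cm-1, and of the stretching of the three forming and breaking bonds in the imaginary mode, O1-H4 makes up 54%. Of the stretching of the three forming and breaking bonds in the imaginary mode, S4-H4 makes up 45%, and of the stretching of the three forming and breaking bonds in the imaginary mode, C3-S4 makes up 0%.

Next comes the bookkeeping on each bond, and the charges are IAO charges and the bond orders are of Wiberg's kind, in the IAO basis, at B3LYP-D3(BJ)/def2-SVP. How far has each bond come? The bond order of C3-S4 at the transition state, 0.17, is smaller than that of O1-H4, 0.38. C3-S4 stands at 17% of its change in bond order at the transition state. O1-H4 stands at 40% of its change in bond order, and S4-H4 stands at 38% of its change in bond order. O1-H4 and S4-H4 are about equally far along at the transition state. Is there a stop along the way? Along the path the bonds change in one stage, and along the path O1-H4 and S4-H4 change together. That leaves the overall position of the top: on average the three forming and breaking bonds stand at 32% of their change in bond order at the transition state, and the saddle point is early.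

Which partner gives up charge on the way there? Partner A has given up 0.17 e of charge at the transition state, and partner B has taken up 0.17 e of charge at the transition state. The oxygen receiving the hydrogen carries a charge of -0.49 e on O1 at the reactant end of the path and a charge of -0.39 e on O1 at the transition state. The sulfur losing it carries a charge of -0.11 e on S4 at the reactant end of the path and a charge of -0.26 e on S4 at the transition state.

Now for the cost of all this. For the energies, here the level is ωB97M-V/def2-TZVP//B3LYP-D3(BJ)/def2-SVP in the gas phase, energies are told in electronic energy and a barrier is measured from the complex of the two partners, save where something else is named. Reaching the top takes a barrier of 7.3 kcal/mol in electronic energy above the complex of the two partners at ωB97M-V/def2-TZVP//B3LYP-D3(BJ)/def2-SVP in the gas phase. Where does the step end? The calculation closes the path with a -26.4 kcal/mol reaction energy in electronic energy between the minima at the two ends of the path at ωB97M-V/def2-TZVP//B3LYP-D3(BJ)/def2-SVP in the gas phase.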